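In `C[BH-:9](C)[N+:1](c1ccccc1)=[CH2:7]>>C[B:9](C)[N:1](c1ccccc1)[CH3:7]`, B9 carries two methyl groups and H9 and is bonded to N1, and N1 carries a phenyl ring and a double bond to the methylene carbon C7. As drawn, from left to right, this step is a hydride shift from boron to carbon in the Lewis adduct of a borane and an imine. The step starts from the Lewis adduct of the borane and the imine, and the B-N bond stays; the saddle point and the path are computed here for that adduct alone, in the gas phase. The reactant is one molecule with two formal charges as drawn: B9 bears a formal negative charge, and N1 bears a formal positive charge. C7 bears two hydrogens. B9 and C7 are both bonded to N1 and share no bond with each other. At H9, the new bond H9-C7 forms and B9-H9 breaks. C7-N1 drops to a single bond. In the product, C7 is a methyl group on N1, B9 has three bonds, N1 has three bonds, and the formal charges on B9 and N1 are gone. Electronic energies in the gas phase, barriers from the reactant at its lowest located minimum; both levels on geometries from B3LYP-D3(BJ)/def2-SVP. 25.4 kcal/mol at B3LYP/def2-SVP, 25.3 kcal/mol at B3LYP-D3(BJ)/def2-SVP: this step's barrier moves by -0.1 kcal/mol between the two. Computed alike, 108 steps of its class show a median move of 0.0 kcal/mol; eight of ten moves range from -0.5 kcal/mol to +0.6 kcal/mol: this step lies inside that span. Little comes from the class's median move, 0.0 kcal/mol, so look to the allowance; take what B3LYP/def2-SVP gives for the barrier of a next step computed alike, add the class's median, and the result estimates the B3LYP-D3(BJ)/def2-SVP barrier within an allowance of 0.6 kcal/mol: of the steps counted, eight of ten or more bear that out. If nothing is added, this step's barrier at B3LYP/def2-SVP is 0.1 kcal/mol off the one at B3LYP-D3(BJ)/def2-SVP; once the median is added the distance is 0.1 kcal/mol (the sum: 25.4 kcal/mol): within the allowance. This step is one of the 108 steps counted.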